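What can be read off the drawing before any number is asked for? The reactant `[CH3:6][n:9]1[cH:2][cH:5][c:3](N)[cH:8]1` is a five-membered ring in which N9 carries the methyl carbon C6. N9 is flanked by two ring carbons, C2 and C8, each bearing a hydrogen. An amino group sits on C3, which lies between C5 and C8, one carbon removed from C2. In the product `[CH3:6][C@H:2]1[CH:5]=[C:3](N)[CH:8]=[N:9]1` the methyl group stands on C2, which has become a saturated stereocentre. So C6-N9 breaks and C6-C2 forms, and the methyl group moves from the nitrogen to the carbon next to it. As drawn, the double bonds of the product lie between C3 and C5 and between N9 and C8.

What would one expect from these structures alone? The forecaster reasoned that the reactant ring would give up its cyclic stabilisation on the way to the product. It reasoned that a methyl group has no lone pair to bridge with, so that the bridged arrangement over C2 and N9 should be costly. The forecaster thought the amino group might help somewhat, but that it could not rescue the shift from its position on C3. A high barrier was therefore expected. The forecaster judged the bond from nitrogen to methyl to be the weaker and more polarised one, so its breaking should run ahead of the forming of the new bond. Since the product was thought to lie far uphill, the transition state was expected beyond the midpoint. The forecaster pictured a single event with no intermediate.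

To follow the path, two conventions have to be fixed. For the energies, energies are given in electronic energy at B3LYP-D3(BJ)/def2-SVP in the gas phase, unless something else is named, and a barrier is counted from the minimum at the reactant end of the path. For the bonds, bond orders are Wiberg bond orders in the IAO basis.

Where does the methyl carbon stand once the bond changes have started? In the calculation, at 26% of the stretch of the path in which the bonds change the electronic energy at B3LYP-D3(BJ)/def2-SVP in the gas phase is 46.1 kcal/mol above the minimum at the reactant end of the path, with C6-C2 at 2.14 Å (bond order 0.11), C6-N9 at 1.75 Å (0.80). The next thing to know is where the top of the path lies. The transition state comes at 50% of the stretch of the path in which the bonds change. On that position: the blind forecast that the transition state would be late does not hold: judged by how far the bond changes have come, the transition state is central.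

How high is the top? The computed path shows a barrier of 58.5 kcal/mol in electronic energy above the minimum at the reactant end of the path at B3LYP-D3(BJ)/def2-SVP in the gas phase. A single-point energy on the same geometry yields a barrier of 56.6 kcal/mol in electronic energy above the minimum at the reactant end of the path at ωB97M-V/def2-TZVP//B3LYP-D3(BJ)/def2-SVP in the gas phase. Set against the height, the blind forecast of 62.0 kcal/mol for the barrier in electronic energy above the minimum at the reactant end of the path at B3LYP-D3(BJ)/def2-SVP in the gas phase came out 3.5 kcal/mol too high.

Do the two bonds to C6 change one by one? Two markers speak to this: C6-N9 is half changed at 46% of the stretch of the path in which the bonds change, and C6-C2 is half changed at 56% of that stretch. As for the sequence, the blind forecast that C6-N9 would change before C6-C2 along the path has the numbers leaning in its favour: they put C6-N9 ahead, though not by enough on every measure for a firm call.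

Is there any pause on the way across? The forecast that the path would run in one stage holds: the path has a single stage.

What remains is to look at C6 near the product end, where its distances to C2 and N9 are the thing to check: at 96% of the stretch of the path in which the bonds change the electronic energy at B3LYP-D3(BJ)/def2-SVP in the gas phase is 28.7 kcal/mol above the minimum at the reactant end of the path, with C6-C2 at 1.67 Å (bond order 0.91), C6-N9 at 2.19 Å (0.05).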